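`CC(=O)[N-:6][N+:1](C)=[CH2:3].CO[CH:7]=[CH2:8]`

C3-C8 and N6-C7: do these have to be made, and what becomes of C3-N1 and C8-C7, in `CC(=O)[N-:6][N+:1](C)=[CH2:3].CO[CH:7]=[CH2:8]>>CO[C@@H:7]1[N:6](C(C)=O)[N:1](C)[CH2:3][CH2:8]1`?

As drawn, from left to right, this step is a 1,3-dipolar cycloaddition of an azomethine imine to an alkene.

What stands on the left? Two separate molecules. The first, `[CH2:3]=[N+:1](C)[N-:6]C(C)=O`, is neutral overall and holds a chain of three atoms, C3, N1 and N6. C3 is a methylene end, doubly bonded to N1. N1 carries a methyl group and a formal positive charge, and N6 carries an acetyl group and a formal negative charge. The second, `[CH2:8]=[CH:7]OC`, has its double bond between C7 and C8. C7 carries a methoxy group, and C8 is a methylene end.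

What stands on the right? One molecule, `CO[C@H]1CCN(C)N1C(C)=O`, built on a five-membered ring with two nitrogens side by side.

Which bonds are new? C3-C8 forms and joins the two methylene ends. N6-C7 forms and joins the nitrogen with the acetyl group to the carbon with the methoxy group.

What is gone? No bond breaks outright. C3-N1 drops to a single bond. C8-C7 drops to a single bond. The formal charges on N1 and N6 are gone from the drawing of the product, and C7 is a stereocentre there, drawn with one configuration.

A reaction energy here is the product side's energy less the reactant side's, taken between the separate, relaxed molecules of the two sides; geometries, harmonic frequencies and energies are all computed at B3LYP-D3(BJ)/def2-SVP in the gas phase; throughout this class two molecules become one; free energies are for ideal gases at 298.15 K, each species at 1 atm.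

This step's reaction energy: -49.2 kcal/mol in electronic energy, -31.4 kcal/mol in free energy; the correction is +17.8 kcal/mol.

The entropy term alone comes to +14.4 kcal/mol: the product is one molecule where two moved and turned freely, and that motion is now vibration; beside the entropy term stands +3.4 kcal/mol of zero-point energy and thermal enthalpy.

Across all classes, over 22,021 computed steps in which two molecules become one (none larger than 28 non-hydrogen atoms), the median correction is +18.1 kcal/mol, four in five from +16.1 kcal/mol to +19.7 kcal/mol; for a similar step of a class not counted here: add 18.1 kcal/mol to its electronic reaction energy; margin 2.0 kcal/mol. That count is mostly of cycloadditions, though, and a whole class of any kind can lie outside its margin, often at about 15 kcal/mol.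

Among 238 counted steps of this class the median correction is +18.7 kcal/mol; +17.7 kcal/mol to +19.7 kcal/mol holds four in five; this step lies inside that range.

The reaction energy in free energy of a further step of this class is estimated by its electronic reaction energy plus 18.7 kcal/mol, the margin being 1.0 kcal/mol (how far that range reaches from its median); what the margin covers is the correction's spread, not the error of a reaction energy.

The coarser rule, worked on this step, gives -31.1 kcal/mol where the calculation has -31.4 kcal/mol: 0.3 kcal/mol apart, inside the coarser rule's margin of 2.0 kcal/mol.

With the class's median instead, -49.2 kcal/mol plus 18.7 kcal/mol makes -30.5 kcal/mol, 0.9 kcal/mol away from the computed -31.4 kcal/mol, inside the class's margin of 1.0 kcal/mol; on this step the rule by the count of molecules is the closer of the two.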